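Which bonds have to be made and broken in `FC(F)(F)[C:1]#[N+:8][O-:7].C/[CH:5]=[N:6]/c1ccc(F)cc1>>C[C@H:5]1[O:7][N:8]=[C:1](C(F)(F)F)[N:6]1c1ccc(F)cc1`? As drawn, from left to right, this step is a 1,3-dipolar cycloaddition of a nitrile oxide to an imine.

Two bonds form: C1-N6 and O7-C5. Each joins an atom of one molecule to an atom of the other. No two bonded atoms on the left end up unbonded in the drawing; what goes is bond order inside multiple bonds. N6-C5 drops to a single bond. C1-N8 is triple on the left and double on the right.

The nitrile oxide `[O-:7][N+:8]#[C:1]C(F)(F)F` is a chain of three atoms, C1, N8 and O7. C1 carries the trifluoromethyl group, N8 carries the formal plus charge, and O7 carries the formal minus charge, with a single bond to N8. The imine `C/[CH:5]=[N:6]/c1ccc(F)cc1` has a methyl group and one hydrogen on C5, and N6 carries a phenyl ring with a fluorine para to that nitrogen.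

The product `C[C@H:5]1[O:7][N:8]=[C:1](C(F)(F)F)[N:6]1c1ccc(F)cc1` is one molecule with a five-membered ring, read as C5, O7, N8, C1, N6 and back to C5. Both formal charges are gone. C1 now has three partners: N8, N6 and the carbon of the trifluoromethyl group. N6 has three single bonds, to C1, to C5 and to the aryl ring. C5 is a stereocentre, drawn as one enantiomer, with O7, N6, the methyl group and a hydrogen on it.

Both levels are run on one set of geometries, from B3LYP-D3(BJ)/def2-SVP; each reaction energy is taken between the separate, relaxed molecules of the two sides; the comparison is of electronic energies in the gas phase. This step's reaction energy reads -34.8 kcal/mol at B3LYP/def2-SVP and -42.8 kcal/mol at B3LYP-D3(BJ)/def2-SVP, a shift of -8.0 kcal/mol. Among the 74 steps counted for this class, the shift has its median at -7.3 kcal/mol; -8.3 kcal/mol to -5.7 kcal/mol holds eight of ten; this step, one of those counted, lies inside that span. Given a further step of the class, the reaction energy at B3LYP-D3(BJ)/def2-SVP is estimated as the one at B3LYP/def2-SVP less 7.3 kcal/mol; 1.6 kcal/mol is the margin (how far that span reaches from its median); the margin is on the shift between the two levels alone, not on how accurate either level is. On this step: -34.8 kcal/mol less 7.3 kcal/mol gives -42.1 kcal/mol, against -42.8 kcal/mol at B3LYP-D3(BJ)/def2-SVP, a gap of 0.7 kcal/mol, inside the margin.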